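`C[C:5]([CH:3]=[CH2:2])=[CH2:4].O=C1OCC[C:8]1=[CH2:9]`

Let us draw the ring in which everything changes: at the transition state the reacting atoms C2, C3, C5, C4, C8 and C9 form a ring of six atoms, and the shape is endo. Four of these atoms come from the diene `C=CC(=C)C`, labelled `C[C:5]([CH:3]=[CH2:2])=[CH2:4]`, where the methyl group stands on C5. The other two come from `C=C1CCOC1=O`, labelled `O=C1OCC[C:8]1=[CH2:9]`. Here C9 is a methylene end outside the lactone ring, and C8 is a member of that ring, bonded to the carbonyl carbon.

We read the bond changes off the drawing. C2-C9 forms and C4-C8 forms. C2-C3 drops to a single bond, C5-C4 drops to a single bond, and C9-C8 drops to a single bond, while C3-C5 rises to a double bond. C8 stays in the lactone ring and also enters the new carbocycle, so the product `C[C:5]1=[CH:3][CH2:2][CH2:9][C@@:8]2(CCOC2=O)[CH2:4]1` is a spiro compound with C8 as the shared atom.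

Now we need energies, and we fix the convention before we write any: what follows is electronic energy at B3LYP-D3(BJ)/def2-SVP in the gas phase wherever nothing else is named, with each barrier counted from the separated molecules. The saddle point and the minima on both sides were optimised at B3LYP-D3(BJ)/def2-SVP; each other level is a single point on those structures.

What is open? How high is the barrier at the geometry's own level? What does each of the other two levels make of the same step, and which way does each shift go?

At the geometry's own level we write down a barrier of 10.4 kcal/mol in electronic energy above the separated molecules at B3LYP-D3(BJ)/def2-SVP in the gas phase. Beside it on the board goes a reaction energy of -47.5 kcal/mol in electronic energy between the separate, relaxed molecules of the two sides at B3LYP-D3(BJ)/def2-SVP in the gas phase.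

We keep the basis set and turn to the second level. The single points yield a barrier of 8.7 kcal/mol in electronic energy above the separated molecules at PBE0-D3(BJ)/def2-SVP//B3LYP-D3(BJ)/def2-SVP in the gas phase. As for the shift, going from B3LYP-D3(BJ)/def2-SVP to PBE0-D3(BJ)/def2-SVP//B3LYP-D3(BJ)/def2-SVP, in electronic energy in the gas phase, lowers the barrier, counted from the separated molecules, by 1.7 kcal/mol. For the two sides of the step we note a reaction energy of -57.9 kcal/mol in electronic energy between the separate, relaxed molecules of the two sides at PBE0-D3(BJ)/def2-SVP//B3LYP-D3(BJ)/def2-SVP in the gas phase.

Then the third level. The computed value is a barrier of 15.3 kcal/mol in electronic energy above the separated molecules at M06-2X/6-311+G(d,p)//B3LYP-D3(BJ)/def2-SVP in the gas phase. The product side comes with a reaction energy of -48.7 kcal/mol in electronic energy between the separate, relaxed molecules of the two sides at M06-2X/6-311+G(d,p)//B3LYP-D3(BJ)/def2-SVP in the gas phase. For the shift against the geometry's own level, going from B3LYP-D3(BJ)/def2-SVP to M06-2X/6-311+G(d,p)//B3LYP-D3(BJ)/def2-SVP, in electronic energy in the gas phase, raises the barrier, counted from the separated molecules, by 4.8 kcal/mol.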